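`CC[C:3]#[N+:1][CH2-:5].Fc1cc(F)cc([C:7]#[N:8])c1>>CC[C:3]1=[N:1][CH2:5][N:8]=[C:7]1c1cc(F)cc(F)c1`

`[CH:3]#[N+:1][CH2-:5].Fc1cc(F)cc([C:7]#[N:8])c1>>Fc1cc(F)cc([C:7]2=[N:8][CH2:5][N:1]=[CH:3]2)c1`

Taken from left to right as drawn, the one reaction is a 1,3-dipolar cycloaddition of a nitrile ylide to a cyano group and so is the other.

Both reactions share one partner on the left-hand side: a benzene ring that bears a cyano group, with carbon C7 and nitrogen N8, and two fluorine atoms, each meta to that group. The other left-hand molecule is a nitrile ylide in both cases: a methylene end, C5, with the formal negative charge, is bonded to N1, which has the formal positive charge and is joined by a triple bond to C3. On the right-hand side of each member stands one molecule, a five-membered ring of three carbon and two nitrogen atoms with a difluorophenyl group as substituent. The ring runs from C3 through N1, C5, N8 and C7 back to C3. Two bonds are new there: C3-C7 joins the ylide's carbon end to the cyano carbon, and C5-N8 joins the methylene end to the cyano nitrogen. No atom loses a neighbour. What is gone is one bond from each triple bond and the pair of formal charges: C7-N8 is drawn double on the right-hand side, the ylide's triple bond likewise. The one group that is changed sits on C3: an ethyl group in the ethyl member, a hydrogen atom in the hydrogen member. On the left-hand side C3 is the triply bonded end of the ylide; on the right-hand side it is the ring atom at the new bond to C7. On either side the group stands directly on an atom whose bonds change.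

Either member's reaction energy is a difference between the separate, relaxed molecules of the two sides: right-hand side less left-hand side; a difference of 1.0 kcal/mol or less is too close to call; above that, the lower reaction energy is the more negative or less positive one; reactants and products keep the structures optimised at B3LYP-D3(BJ)/def2-SVP, at whichever level their energy is computed; the four reaction energies are electronic energies, computed for the gas phase. The ethyl member's reaction energy at B3LYP/def2-SVP amounts to -57.4 kcal/mol, the hydrogen member's to -58.8 kcal/mol; the two differ by 1.4 kcal/mol, with the hydrogen member the lower. At B3LYP-D3(BJ)/def2-SVP the reaction energy of the ethyl member is -64.1 kcal/mol and that of the hydrogen member -63.9 kcal/mol: too close to call, the difference being 0.2 kcal/mol. Run the hydrogen member's reaction forwards and the ethyl member's backwards, on paper: the energy of that exchange is the hydrogen member's reaction energy less the ethyl member's. On going from B3LYP/def2-SVP to B3LYP-D3(BJ)/def2-SVP the reaction energy of the ethyl member shifts by -6.7 kcal/mol, the one of the hydrogen member by -5.1 kcal/mol; the difference between the two changes by 1.6 kcal/mol, from -1.4 kcal/mol to +0.2 kcal/mol. From 30 reactions of this class 38 pairs were formed and counted: a reaction energy shifts by 6.1 kcal/mol in the median, a difference by 0.9 kcal/mol (sizes only); eight in ten differences change by 1.8 kcal/mol at most; a lower member is named at B3LYP/def2-SVP in 31 pairs; at B3LYP-D3(BJ)/def2-SVP that member stays lower in 21, gives way in 1, and the call is too close in 9; that count includes this pair. In the case of one more pair from this class, carry the difference at B3LYP/def2-SVP over unchanged; eight times out of ten the difference at B3LYP-D3(BJ)/def2-SVP lies within 1.8 kcal/mol of that; the ranking is kept in 21 of 31 ranked pairs; one reaction energy alone shifts by 6.1 kcal/mol in the median, at least double the 0.9 kcal/mol of a difference; what is measured is the change of level, not the error of either level. This pair's own difference changes by 1.6 kcal/mol between the two settings, within the rule's 1.8 kcal/mol; at B3LYP/def2-SVP the lower reaction energy belongs to the hydrogen member; at B3LYP-D3(BJ)/def2-SVP the call is too close.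

How often such an estimate holds was counted on some computed cases of the class; for further cases it may hold less often.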